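Question: for the step `N[C:6]1([OH:1])C(N[C:2](O)=[O:5])C[CH2:7]1>>N[C:6](C1C[CH2:7][C:2](O)([OH:5])N1)=[O:1]`, what did a forecast from the structures alone say about the saddle point and the barrier, and what does the calculation give?

On seeing the structures, the forecaster thought of a four-membered carbon ring that would open and close again as a five-membered ring holding nitrogen. The forecaster reasoned that C6, with its amino and hydroxyl groups, could collapse to an amide once its ring bond to C7 is given up. It reasoned that C7 would then attack C2, and that H1 would go from O1 to O5 in the same event. On the barrier, the forecaster argued that opening the small ring and making an amide carbonyl should help. It thought that C2 would be a poor target for attack, since its nitrogen and hydroxyl neighbours were thought to feed it electron density. The forecaster judged that a carbon-carbon cleavage, a carbon-carbon closure and a proton shift in one uncatalysed transition state would demand a great deal of energy. For H1 it expected a place roughly between the two oxygens and somewhat closer to O1, since it thought the carbon frame would have to reorganise before O5 could accept the proton. With making and breaking balanced, the transition state was expected to be central.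

The drawn structures fix the bookkeeping. In the reactant `N[C:6]1([OH:1])[CH2:7]CC1N[C:2](=[O:5])O`, C6 and C7 are neighbours in the four-membered ring, and O1 carries H1. In the product `N[C:6](=[O:1])C1C[CH2:7][C:2](O)([OH:5])N1`, C7-C6 is broken and C2-C7 is a new bond that closes the five-membered ring. O1-H1 breaks and O5-H1 forms. C6-O1 rises to a double bond, and C2-O5 drops to a single bond. The six reacting atoms form a six-membered ring at the saddle point.

For the geometry there, the calculation gives 2.52 Å for C2-C7 and 1.34 Å for O5-H1 and 2.46 Å for C7-C6 and 1.09 Å for O1-H1 at the transition state. A word on definitions comes next: bond orders are Wiberg bond orders in the IAO basis and charges are IAO charges, at B3LYP-D3(BJ)/def2-SVP on the data set's geometries. On the two carbon-carbon bonds the calculation gives a C2-C7 bond order of 0.24 at the transition state and a C7-C6 bond order of 0.25. On how far each of them has come: C7-C6 has made 74% of its change in bond order, and C2-C7 has made 25% of its change in bond order. For the proton: at the transition state, O1-H1 and O5-H1 are about equally far along. The two carbon-oxygen bonds show a C6-O1 bond order of 1.32 at the transition state and a C2-O5 bond order of 1.43. The carbon that changes partners carries a charge of -0.57 e on C7. Over the whole set, the four forming and breaking bonds have made 41% of their change in bond order on average, and the calculation gives a synchronicity of 0.73 at the transition state.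

Now the energies, with their convention: what follows is electronic energy at B3LYP-D3/TZVP in the gas phase wherever nothing else is named, with each barrier counted from the reactant as the data set optimised it on its own. The RGD1 data set gives the energies, at B3LYP-D3/TZVP; ours, on the set's geometries, are the bond orders and charges, at B3LYP-D3(BJ)/def2-SVP; the set assigned the saddle point to this reaction with a trained classifier, and it reports no path followed from it at a DFT level. For the forward step the calculation gives a barrier of 60.3 kcal/mol in electronic energy at B3LYP-D3/TZVP in the gas phase (above the reactant as the data set optimised it on its own). Between the two sides it gives a reaction energy in electronic energy at B3LYP-D3/TZVP in the gas phase (between the molecules of the two sides, each as the data set optimised it on its own) that comes to -10.6 kcal/mol. For the back reaction it gives a 70.9 kcal/mol reverse barrier in electronic energy at B3LYP-D3/TZVP in the gas phase (above the product as the data set optimised it on its own).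

The verdicts come item by item. On the height of the barrier: the blind forecast of 38.0 kcal/mol for the barrier in electronic energy at B3LYP-D3/TZVP in the gas phase (above the reactant as the data set optimised it on its own) lies 22.3 kcal/mol under the calculated value. On the bond of H1 to its new oxygen: the blind forecast of 1.30 Å for O5-H1 at the transition state is 0.04 Å shorter than the calculated value and counts as a hit. On the bond of H1 to its old oxygen: the forecast of 1.15 Å for O1-H1 is 0.06 Å longer than the calculated value and counts as a hit. On the position of the saddle point: the blind forecast that the transition state would be central holds: the transition state is central.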